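`C/[C:2](O[CH2:9][C:8](N)=O)=[N:7]/O`

Start with what sits where in the reactant. C2 carries a methyl group and the ether oxygen, and it is double-bonded to N7, which bears a hydroxyl group. The ether oxygen is bonded to the methylene carbon C9, and C9 is joined to C8, the carbonyl carbon of a primary amide. The step as drawn is `C/[C:2](O[CH2:9][C:8](N)=O)=[N:7]/O>>C[C@@:2]1([N:7](O)[C:8](N)=O)O[CH2:9]1`. In the product C2 carries the methyl group, the ether oxygen, C9 and N7, while N7 keeps its hydroxyl group and now bears C8. The amide carbon has moved off C9 and onto N7. The product is drawn with a three-membered ring that holds one oxygen. So C9-C8 breaks, C8-N7 forms, C9-C2 forms, and C2-N7 drops to a single bond. At the transition state the reacting atoms form a ring of four atoms.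

From these structures one would expect N7 to reach with its lone pair for C8. That contact should make C8 tetrahedral and weaken C9-C8. The forecaster reasoned that C9 would have a reason to bend onto C2 only once it began to leave C8. C9-C8 should therefore change before C9-C2. The transition state was expected to be late, with N7 largely bound to C8 and C9-C2 still long. The forecaster pictured a path in two stages: the addition of nitrogen with the carbon-carbon cleavage, then the closing of the epoxide as a separate phase. The forecaster thought that breaking a carbon-carbon bond would be the hard event, and it guessed the barrier from that.

Now to the calculation. Unless something else is named, an energy here is an electronic energy at B3LYP-D3(BJ)/def2-SVP in the gas phase, and a barrier is counted from the minimum at the reactant end of the path. By bond order is meant the Wiberg bond order in the IAO basis, by charge the IAO charge.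

Look at the bonds around C9 and at C8-N7. 3% into the stretch of the path in which the bonds change, the electronic energy at B3LYP-D3(BJ)/def2-SVP in the gas phase stands at 40.2 kcal/mol above the minimum at the reactant end of the path; C9-C2 is 2.14 Å long (bond order 0.02), C8-N7 is 2.46 Å long (0.03), C9-C8 is 1.80 Å long (0.81).

Where does the transition state lie? The transition state lies at 47% of the stretch of the path in which the bonds change. That saddle carries a 96.5 kcal/mol barrier in electronic energy above the minimum at the reactant end of the path at ωB97M-V/def2-TZVP//B3LYP-D3(BJ)/def2-SVP in the gas phase. Beside it stands a 97.0 kcal/mol barrier in electronic energy above the minimum at the reactant end of the path at B3LYP-D3(BJ)/def2-SVP in the gas phase. The blind forecast of 58.0 kcal/mol for the barrier in electronic energy above the minimum at the reactant end of the path at B3LYP-D3(BJ)/def2-SVP in the gas phase lies 39.0 kcal/mol under the calculated value. On its place along the path, the blind forecast that the transition state would be late does not hold: the three forming and breaking bonds have made 47% of their change in bond order at the transition state, on average: by that measure (under 40% early, over 60% late) it is central; where it lies on the way, in per cent of the stretch, is another measure.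

Do the bonds change together or one after the other? Along the path C9-C8 changes before C8-N7. For C9-C8 set against C9-C2, the blind forecast that C9-C8 would change before C9-C2 along the path has the numbers leaning for it: early in the stretch they put C9-C8 ahead, though not by enough on every measure for a firm call. The forecast that the path would run in two stages does not hold: the path has a single stage.

Now C9-C2 and C8-N7 once more. 99% into the stretch of the path in which the bonds change, the electronic energy at B3LYP-D3(BJ)/def2-SVP in the gas phase stands at 32.3 kcal/mol above the minimum at the reactant end of the path; C9-C2 is 1.47 Å long (bond order 0.96), C8-N7 is 1.51 Å long (0.92), C9-C8 is 2.59 Å long (0.01). At 99% of that stretch the path is not yet at its end: the energy there lies 19.9 kcal/mol above the minimum at the product end of the path. The calculation gives a 12.4 kcal/mol reaction energy in electronic energy between the minima at the two ends of the path at B3LYP-D3(BJ)/def2-SVP in the gas phase.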